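On the drawn reactant, a methoxy group and a nitrogen carrying two amino groups sit on one alkene carbon, with a methylene end next to that carbon: `C=[C:5]([O:7][CH3:1])[N:3](N)N>>N[N:3](N)[CH3:1].C=[C:5]=[O:7]`. The steps of one class all share one pattern of changing bonds between the same elements; in this step a carbon-nitrogen bond forms, a carbon-nitrogen bond breaks, a carbon-oxygen bond breaks and a carbon-oxygen single bond becomes a double bond; the members are steps that start from one molecule, taken from two public data sets and computed anew. Of a structure only the changing bonds, and which of them have an atom in common, decide on membership; 10 non-hydrogen atoms is the largest member's size. The reactant is one neutral open-chain molecule with no ring as drawn. C5 carries three groups: the double bond to the methylene carbon, the oxygen O7 and the nitrogen N3. O7 holds the methyl carbon C1, which has three hydrogens and no other bond to a heavy atom. N3 stands in the middle of a chain of three nitrogens, and each outer nitrogen is an amino group with two hydrogens. In this step the C1-N3 bond forms, the C1-O7 bond breaks, the N3-C5 bond breaks, and C5-O7 rises to a double bond. At the saddle point C1, O7, C5 and N3 form a ring of four atoms. One molecule goes in and two come out. One product is ketene, `C=[C:5]=[O:7]`, where C5 now bears a double bond to O7. The other is `[CH3:1][N:3](N)N`, where N3 now bears the methyl group in place of the alkene carbon. Counted from the minimum at the reactant end of the path: electronic energies, gas phase, geometries from B3LYP-D3(BJ)/def2-SVP throughout. 59.1 kcal/mol at B3LYP/def2-SVP, 57.7 kcal/mol at B3LYP-D3(BJ)/def2-SVP: this step's barrier moves by -1.4 kcal/mol between the two. Of its class 128 steps are computed alike: for them that move has a median of -0.9 kcal/mol, and eight of ten lie between -2.0 kcal/mol and -0.4 kcal/mol: this step lies inside that span. Here the allowance outweighs the class's median move, -0.9 kcal/mol; the barrier at B3LYP-D3(BJ)/def2-SVP of a next step computed alike is estimated by its barrier at B3LYP/def2-SVP with the class's median added, give or take 1.1 kcal/mol: of the steps counted, eight of ten or more bear that out. Two distances for this step: 1.4 kcal/mol between its barriers at B3LYP/def2-SVP and at B3LYP-D3(BJ)/def2-SVP as they stand, 0.5 kcal/mol once the median is added (58.2 kcal/mol): the latter is within the allowance. The 128 steps counted include this step.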